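Start with the groups on and beside the reacting carbons, as drawn in `O=c1o[cH:7][c:2](C(F)(F)F)[cH:1][cH:3]1.FC(F)[C:5]#[CH:6]>>O=C1O[C@H:7]2[C:2](C(F)(F)F)=[CH:1][C@@H:3]1[C:5](C(F)F)=[CH:6]2`. As drawn, from left to right, this step is a Diels-Alder reaction of a 2-pyrone with an alkyne. The pyrone is a six-membered ring that holds one ring oxygen and a carbonyl carbon. Its two reacting carbons are C3 and C7, and each carries a hydrogen. C7 is bonded directly to the ring oxygen, and C3 is bonded directly to the carbonyl carbon. The trifluoromethyl group stands on C2, the neighbour of C7, while C1, which lies between C2 and C3, carries a hydrogen. In the alkyne, C5 bears the difluoromethyl group and C6, at the end of the triple bond, bears a hydrogen. Two bonds form. The new bond C3-C5 joins the carbon beside the carbonyl to the alkyne carbon with the difluoromethyl group. The new bond C7-C6 joins the carbon beside the ring oxygen to the alkyne carbon with the hydrogen. In the pyrone, C2-C7 drops to a single bond and C3-C1 drops to a single bond, while C1-C2 rises to a double bond. In the alkyne, C5-C6 drops from a triple to a double bond. The product is bicyclic, with C3 and C7 as its bridgeheads and the ester link as one of its bridges. Every barrier here is an electronic energy at B3LYP-D3(BJ)/def2-SVP; a barrier is counted from the separated molecules; the geometries are those optimised in the gas phase, and a solvent model enters by single-point energies on them. For this step the calculation gives a barrier of 15.8 kcal/mol in the gas phase and of 17.0 kcal/mol in a conductor-like polarizable continuum model of acetonitrile: the change of medium shifts the barrier by +1.2 kcal/mol. In the class as counted, 389 steps, the shift of the barrier has +1.3 kcal/mol as its median and +0.4 kcal/mol to +2.2 kcal/mol as the span of eight in ten; this step belongs to those counted and lies within that span. Turning to a further step of this class, the barrier in the gas phase plus 1.3 kcal/mol serves as the estimate of the one in the conductor-like model of acetonitrile, the margin being 0.9 kcal/mol, the farthest that the span runs from its median; such a margin leaves the continuum model's own error aside; the margin of this class is larger than half of its median shift (0.9 kcal/mol against 1.3 kcal/mol): in eight of ten counted steps the barrier shifts the same way, by +0.4 kcal/mol at one end and +2.2 kcal/mol at the other. With this step's own numbers the rule reads 15.8 kcal/mol plus 1.3 kcal/mol, or 17.1 kcal/mol, and the calculation in the conductor-like model of acetonitrile has 17.0 kcal/mol, so that 0.1 kcal/mol lies between the two, inside the margin; without the 1.3 kcal/mol of the rule the gap is 1.2 kcal/mol.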